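A: One group separates these two carboxylates: a formyl group in `O=Cc1cc2c(C(=O)[O-])noc2cc1F` and an isopropyl group in `CC(C)c1cc2c(C(=O)[O-])noc2cc1F`. Everything else is identical, the fluorine beside that group included.

B: Where does it sit relative to the atoms that react?

A: Here is the formyl reaction as drawn: `O=Cc1cc2[c:10]([C:1](=[O:7])[O-:4])[n:6][o:3][c:5]2cc1F>>O=Cc1cc([C:10]#[N:6])[c:5]([O-:3])cc1F.[C:1](=[O:7])=[O:4]`. C1-C10 breaks, and C1 leaves with O4 and O7 as carbon dioxide. N6-O3 breaks, and the ring holding those two atoms opens. C10 and N6 end in the cyano group, and O3 ends as the phenoxide oxygen on C5. The varied group stands on the benzene ring, opposite C5, on a carbon that is neither a reacting atom nor next to one.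

B: Two questions, then. Does a group on that carbon change the barrier, and by how much? Does it change how the two breaking bonds stand at the transition state?

A: Take the barrier. Energies are given in electronic energy at ωB97M-V/def2-TZVP//B3LYP-D3(BJ)/ma-def2-SVP (with p functions on hydrogen) in a conductor-like polarizable continuum model of acetonitrile and a barrier is counted from the reactant at its lowest located minimum, unless something else is named; the geometries were optimised in that medium too. In the calculation, going from the isopropyl member to the formyl member lowers the barrier in electronic energy above the reactant at its lowest located minimum at ωB97M-V/def2-TZVP//B3LYP-D3(BJ)/ma-def2-SVP (with p functions on hydrogen) in a conductor-like polarizable continuum model of acetonitrile by 4.4 kcal/mol, from 27.8 kcal/mol to 23.4 kcal/mol.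

B: Now the transition state of each member.

A: Bond orders are Wiberg bond orders in the IAO basis and charges are IAO charges, at B3LYP-D3(BJ)/ma-def2-SVP (with p functions on hydrogen). Along the path, the transition state is central in both members.

B: The group stands opposite C5, and C5 carries O3. The bond to ask about is N6-O3, then C1-C10. Which is further along in each member?

A: At the transition state of the formyl member, C1-C10 is less advanced than N6-O3, and N6-O3 is further along than C1-C10 at the transition state of the isopropyl member.

B: And member against member?

A: The two members are about the same in the share of its change in bond order that C1-C10 has made, the share of its change in bond order that N6-O3 has made, the charge on C1 and the charge on C10, all at the transition state.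

B: Where does the step end in each?

A: Both give carbon dioxide and a phenoxide with a cyano group on the ring. In the calculation, the reaction energy in electronic energy between the separate, relaxed molecules of the two sides at ωB97M-V/def2-TZVP//B3LYP-D3(BJ)/ma-def2-SVP (with p functions on hydrogen) in a conductor-like polarizable continuum model of acetonitrile for the isopropyl member, -24.0 kcal/mol, is higher than that for the formyl member, -31.2 kcal/mol.

B: And the barriers from the method that gave the geometries?

A: The barrier in electronic energy above the reactant at its lowest located minimum at B3LYP-D3(BJ)/ma-def2-SVP (with p functions on hydrogen) in a conductor-like polarizable continuum model of acetonitrile for the formyl member, 15.4 kcal/mol, is lower than that for the isopropyl member, 20.0 kcal/mol.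

B: What of the charges on N6 and O3 at the transition state?

A: The charge on N6 at the transition state of the formyl member, -0.18 e, is more positive than that at the transition state of the isopropyl member, -0.21 e. For O3, the charge on O3 at the transition state of the formyl member, -0.45 e, is more positive than that at the transition state of the isopropyl member, -0.52 e.

B: Does the charge on O3 at the transition state go along with the barrier here?

A: In this pair the lower barrier in electronic energy above the reactant at its lowest located minimum at ωB97M-V/def2-TZVP//B3LYP-D3(BJ)/ma-def2-SVP (with p functions on hydrogen) in a conductor-like polarizable continuum model of acetonitrile goes with the less negative charge on O3 at the transition state.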